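The forecaster thought at once of a four-centre elimination when it saw `C[CH2:8][C:2](C)(N)[CH:7]=O` drawn beside `C/[CH:8]=[C:2](/C)N` and `O=[CH2:7]`. Reading the drawings is simple enough. In the reactant, C2 is a carbon with four substituents: a methyl group, an amino group, the formyl carbon C7 and the methylene carbon C8. H8 is one of the hydrogens on C8. In the products, C7 belongs to a separate small aldehyde and holds H8, while C2 and C8 share a double bond. So C2-C7 breaks, C8-H8 breaks and C7-H8 forms.

The forecaster reasoned that the four reacting atoms would make a tight ring with poor orbital overlap, and it expected a very high barrier for an unassisted case of this kind. It argued that the amino group on C2 could push its lone pair in as the formyl carbon departs, and that this should bring the barrier down. It also thought that the new double bond would gain from conjugation with nitrogen, and it mistook the formyl unit, able to accept a proton at carbon, for a fairly good leaving group, though an acyl anion is a very poor one. On the hydrogen, the forecaster pictured H8 sitting roughly between its two carbons. It expected H8 to stay somewhat closer to C8, because it thought the small ring would keep the distance to C7 long. The forecaster judged that a heavy-atom bond largely broken and a hydrogen about evenly shared should give a central transition state overall.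

The RGD1 data set reports no path followed from this saddle point at a DFT level; it assigned the saddle point to this reaction with a trained classifier. The saddle point and the energies are the set's: electronic energies at B3LYP-D3/TZVP in the gas phase, each side as the set optimised it, each molecule on its own. Ours, at B3LYP-D3(BJ)/def2-SVP on the set's geometries, are the bond orders (Wiberg, IAO basis) and the IAO charges.

The geometry around the hydrogen is the natural place to look at the saddle point. On the side of the formyl carbon, the optimised structure has C7-H8 measuring 1.25 Å at the transition state; the forecast of 1.55 Å for C7-H8 came out 0.30 Å too long. On the side of the methylene carbon, it has C8-H8 measuring 1.63 Å, and here the forecast of 1.32 Å for C8-H8 came out 0.31 Å too short. The carbon-carbon bond that has to go shows C2-C7 measuring 1.76 Å, with a C2-C7 bond order of 0.62.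

Bond orders put each bond on a common scale. For the two bonds to hydrogen: C7-H8 has made 66% of its change in bond order, and C8-H8 has made 75% of its change in bond order. For the bond between the carbons, C2-C7 has made 34% of its change in bond order. That bond is less broken than the forecaster expected. Over the set, on average the three forming and breaking bonds stand at 58% of their change in bond order. As to where the saddle point stands: the blind forecast that the transition state would be central holds: the saddle point is central.

That leaves the energies. The fragmentation comes with a 22.2 kcal/mol reaction energy. Putting the two fragments back onto each other meets a reverse barrier of 49.8 kcal/mol above the separate products. In the forward direction the calculation finds a 72.0 kcal/mol barrier above the reactant; the blind forecast of 76.0 kcal/mol for the barrier came out 4.0 kcal/mol too high.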